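`Clc1ccccc1/[CH:2]=[CH:7]\[CH2:4][N:1]=[N+:6]=[N-:5]`

One bond has to be made and one has to be broken: N5-C2 forms and N1-C4 breaks, in the step `Clc1ccccc1/[CH:2]=[CH:7]\[CH2:4][N:1]=[N+:6]=[N-:5]>>Clc1ccccc1[C@@H:2]([N:5]=[N+:6]=[N-:1])[CH:7]=[CH2:4]`. The step drawn here, read from left to right, is a [3,3]-sigmatropic shift of an allylic azide (Winstein rearrangement).

On the left of the arrow, the azide chain of N1, N6 and N5 hangs from the methylene carbon C4 by way of N1, and N5 is the free end of that chain. C4 is joined to C7, and C7 is double-bonded to C2, which carries the benzene ring. The chlorine stands on the ring carbon next to the one that holds C2. On the right of the arrow, the same three nitrogens hang from C2, now by way of N5, and N1 has become the free end. N6 stays in the middle of the chain on both sides. C2 now carries four different groups: a hydrogen, the ring, the azide chain and the vinyl group made of C7 and C4. The double bond has moved as well: C4-C7 rises to a double bond and C7-C2 drops to a single bond. The ring and its chlorine look the same on both sides, and the step adds no atom and removes none.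

What the drawing leaves open is the height of the climb and the timing of the two drawn bond changes. For the energies, unless something else is named, an energy here is an electronic energy at B3LYP-D3(BJ)/def2-SVP in the gas phase, and a barrier is counted from the minimum at the reactant end of the path. For the bonds, the charges are IAO charges and the bond orders are of Wiberg's kind, in the IAO basis.

Take N1-C4 and N5-C2 on the calculated path: at 24% of the stretch of the path in which the bonds change the electronic energy at B3LYP-D3(BJ)/def2-SVP in the gas phase is 22.4 kcal/mol above the minimum at the reactant end of the path, with N5-C2 at 2.40 Å (bond order 0.13), N1-C4 at 1.85 Å (0.62).

Where does the transition state lie? The transition state lies at 48% of the stretch of the path in which the bonds change. How high is it? The calculation gives a barrier in electronic energy above the minimum at the reactant end of the path at B3LYP-D3(BJ)/def2-SVP in the gas phase that comes to 27.5 kcal/mol. Beside that number stands a barrier in electronic energy above the minimum at the reactant end of the path at ωB97M-V/def2-TZVP//B3LYP-D3(BJ)/def2-SVP in the gas phase that comes to 29.8 kcal/mol.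

How far have the bond changes come there? Judged by how far the bond changes have come at the transition state, 51% on average (under 40% early, over 60% late), the transition state is central; the per cent of the stretch says where it lies on the way, which is another measure.

Do N1-C4 and N5-C2 change together or one after the other? Along the path N1-C4 changes before N5-C2. On the same stretch, N1-C4 is half changed at 35% of the stretch of the path in which the bonds change, and N5-C2 is half changed at 60% of that stretch. The path has a single stage.

Turn once more to N5-C2 and N1-C4: at 99% of the stretch of the path in which the bonds change the electronic energy at B3LYP-D3(BJ)/def2-SVP in the gas phase is 11.7 kcal/mol above the minimum at the reactant end of the path, with N5-C2 at 1.54 Å (bond order 0.87), N1-C4 at 2.80 Å (0.03). The point at 99% of that stretch is not the path's end: its energy stands 8.3 kcal/mol above the minimum at the product end of the path. The whole step comes with a 3.4 kcal/mol reaction energy in electronic energy between the minima at the two ends of the path at B3LYP-D3(BJ)/def2-SVP in the gas phase.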